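The forecaster's first thought was that this step should be a rearrangement welded to an addition, with everything moving at once. I write down what the drawings show before I go on. Partner A is `[H]/[N:9]=[CH:2]/[CH:8](C)[C:6](N)=O`, which bears C2, C6, C8 and N9, and partner B is `C[OH:3]`, which bears O3 and H3. The whole step is `[H]/[N:9]=[CH:2]/[CH:8](C)[C:6](N)=O.C[OH:3]>>C[O:3][CH:8](C)[CH:2]([NH2:9])[C:6](N)=O`.

I read the bonds off the structures. C8-C6 breaks and C2-C6 forms, so the amide carbon moves from one carbon to its neighbour. C8-O3 forms. O3-H3 breaks and N9-H3 forms, so the hydroxyl hydrogen ends up on nitrogen. That is the whole list of made and cut bonds.

Now the forecaster's reasoning. It pictured the migrating carbon bridging its old and its new carbon while the alcohol is captured in a cyclic way. The forecaster thought that the groups nearby would give scant help to the bridged carbon. It reasoned that the alcohol should be a poor proton source for the nitrogen, so that the proton transfer could not run in front of the rest. The forecaster judged the bridge combined with the capture to be a costly motion, so it expected a barrier above that of ordinary polar additions. For the geometry, it expected the migrating carbon to hang roughly evenly between both carbons, with the breaking bond the shorter of the pair. The forecaster concluded that making and cutting would both be midway, so that the transition state should lie centrally on the path.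

I turn to the calculation, geometry first. The reacting atoms form a ring of six atoms at the saddle point. I start with the new bond of the migrating carbon. The optimised structure has C2-C6 measuring 1.80 Å at the transition state, against C2-C6 measuring 1.54 Å at the product end of the path. On this distance, the blind forecast of 2.05 Å for C2-C6 at the transition state was 0.25 Å too long. Then the old bond of the same carbon. It begins as C8-C6 measuring 1.55 Å at the reactant end of the path, and I find C8-C6 measuring 2.24 Å at the transition state. The forecast of 1.95 Å for C8-C6 was 0.29 Å too short.

The alcohol comes next. Its contacts are C8-O3 measuring 2.23 Å and N9-H3 measuring 1.58 Å. Its own hydroxyl bond appears as O3-H3 measuring 1.05 Å.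

Lengths are one scale. I want a second one for how far each bond has come. A convention is needed here: by bond order is meant the Wiberg bond order in the IAO basis, by charge the IAO charge, at B3LYP-D3(BJ)/def2-SVP. For the migration, C8-C6 has made 80% of its change in bond order at the transition state, and C2-C6 has made 57% of its change in bond order. For the capture at carbon, C8-O3 has made 24% of its change in bond order. For the proton, N9-H3 has made 15% of its change in bond order, and O3-H3 has made 15% of its change in bond order. Over the whole set, the several forming and breaking bonds have made 38% of their change in bond order on average. As to where the saddle point lies on the path, the blind forecast that the transition state would be central does not hold: the transition state is early.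

How does the sequence run? The path has a single stage. Within it, along the path C8-C6 changes before C8-O3, and along the path N9-H3 lags behind C2-C6. The proton's two bonds are a pair: along the path N9-H3 and O3-H3 change together.

Now I need energies, and I fix the convention once: energies are given in electronic energy at ωB97M-V/def2-TZVP//B3LYP-D3(BJ)/def2-SVP in the gas phase, unless something else is named, and a barrier is counted from the complex of the two partners. I ask where the cost sits. In the split into parts, the 78.2 kcal/mol of electronic energy to distort partner A, the 3.6 kcal/mol of electronic energy to distort partner B and the electronic interaction energy of -27.4 kcal/mol between them add up to the barrier of 54.4 kcal/mol in electronic energy above the separated molecules at B3LYP-D3(BJ)/def2-SVP in the gas phase. The ends of the path are connected by a reaction energy of -2.9 kcal/mol in electronic energy between the minima at the two ends of the path at ωB97M-V/def2-TZVP//B3LYP-D3(BJ)/def2-SVP in the gas phase. What remains is the climb itself. The calculation finds a barrier in electronic energy above the complex of the two partners at ωB97M-V/def2-TZVP//B3LYP-D3(BJ)/def2-SVP in the gas phase that comes to 75.6 kcal/mol. Concerning that height, the blind forecast of 56.0 kcal/mol for the barrier in electronic energy above the complex of the two partners at ωB97M-V/def2-TZVP//B3LYP-D3(BJ)/def2-SVP in the gas phase was 19.6 kcal/mol too low.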